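`CC[C:9](C(=[OH+])/[CH:1]=[CH:5]/F)=[CH2:2]`

Fluorine sits on C5 and an ethyl group on C9 in the step drawn as `CC[C:9](C(=[OH+])/[CH:1]=[CH:5]/F)=[CH2:2]>>CC[C+:9]1C(O)=[CH:1][C@H:5](F)[CH2:2]1`. As drawn, from left to right, this step is a Nazarov cyclisation. The reactant, `[CH2:2]=[C:9](CC)C(=[OH+])/[CH:1]=[CH:5]/F`, is a protonated ketone: its oxygen bears one hydrogen and the single positive formal charge of the molecule. The carbon double-bonded to that oxygen carries two unsaturated arms. One arm begins at C9, which is bonded to this central carbon, bears the ethyl group and is double-bonded to the methylene end C2. The other arm begins at C1, which bears one hydrogen and is double-bonded to C5. C5 bears one hydrogen and the fluorine, and the C1-C5 double bond is drawn as the E isomer. The outer ends of the two arms are thus C2 and C5, and the reactant has no bond between them. In this step the new bond C2-C5 forms. C2-C9 drops to a single bond, and C1-C5 drops to a single bond. The product, `CC[C+:9]1[CH2:2][C@@H:5](F)[CH:1]=C1O`, contains a five-membered carbon ring, closed by that new bond. In it, C2 is a ring methylene linking C5 and C9, and C5 is a stereocentre bearing the fluorine and one hydrogen. C9 bears the ethyl group and now carries the positive formal charge. The former carbonyl carbon bears a hydroxyl group and a double bond to C1. Gas phase, electronic energies, barriers from the reactant at its lowest located minimum; the geometries come from B3LYP-D3(BJ)/def2-SVP. From B3LYP/def2-SVP to B3LYP-D3(BJ)/def2-SVP this step's barrier goes from 18.0 kcal/mol to 17.2 kcal/mol: by -0.8 kcal/mol. That move has a median of -1.5 kcal/mol in its class (130 steps computed alike) and runs from -2.3 kcal/mol to -0.6 kcal/mol in eight of ten: this step lies inside that span. For a next step of this class computed alike: add the class's median to the barrier at B3LYP/def2-SVP and allow for 0.9 kcal/mol: in eight of ten or more of these steps the sum lay that near the barrier at B3LYP-D3(BJ)/def2-SVP. On this step itself 18.0 kcal/mol with the median added gives 16.5 kcal/mol, 0.7 kcal/mol from the 17.2 kcal/mol at B3LYP-D3(BJ)/def2-SVP: within that allowance; taken as it is, the barrier at B3LYP/def2-SVP misses that at B3LYP-D3(BJ)/def2-SVP by 0.8 kcal/mol; this step is one of the 130 steps counted.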